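In `C[CH:6]=O.CC(C)(N)[CH:3]=[CH2:7]>>CC(C)(N)[CH2:3][CH2:7][C:6](C)=O`, C3-H6 and C7-C6 have to be made and C6-H6 broken: what happens to the two molecules, and what barrier does the step have?

What changes in this step is this: a carbon-carbon bond forms, a carbon-hydrogen bond forms, a carbon-hydrogen bond breaks and a carbon-carbon double bond becomes a single bond; the class of this step holds steps that start from two molecules, taken from a public data set and computed anew, that share one pattern of such changes with it. The class takes in which changing bonds share an atom and leaves out all else in a structure; in size the members go up to 10 non-hydrogen atoms.

Let us take the molecules one at a time. One is acetaldehyde, `C[CH:6]=O`. C6 is its carbonyl carbon, and it carries a methyl group, the oxygen and H6, the aldehyde hydrogen. The other is `CC(C)(N)[CH:3]=[CH2:7]`, an alkene that also bears a primary amino group. Its double bond runs between C3 and C7. C7 is the terminal methylene end, and C3 bears one hydrogen and a carbon that holds two methyl groups and the amino group. In the step, H6 passes from C6 to C3, C6 bonds to C7, and C3-C7 drops to a single bond. At the saddle point the reacting atoms C3, C7, C6 and H6 form a ring of four atoms. The product is a ketone, `CC(C)(N)[CH2:3][CH2:7][C:6](C)=O`: C6 now bears the methyl group, the oxygen and C7, and C3 bears the former H6 as its second hydrogen.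

Electronic energies in the gas phase, barriers from the separated molecules; both levels on geometries from B3LYP-D3(BJ)/def2-SVP. At B3LYP/def2-SVP this step's barrier is 50.2 kcal/mol, at B3LYP-D3(BJ)/def2-SVP 44.1 kcal/mol: a move by -6.1 kcal/mol. Eight of ten of the 86 steps of its class computed alike show a move between -7.4 kcal/mol and -4.2 kcal/mol, with a median of -5.7 kcal/mol: this step lies inside that span. For a next step of this class computed alike, add the class's median to its barrier at B3LYP/def2-SVP and allow 1.7 kcal/mol either way for the barrier at B3LYP-D3(BJ)/def2-SVP: in the class itself that held for eight of ten or more of the steps. If nothing is added, this step's barrier at B3LYP/def2-SVP is 6.1 kcal/mol off the one at B3LYP-D3(BJ)/def2-SVP; with the median added the sum reads 44.5 kcal/mol and misses by 0.4 kcal/mol: within the allowance. This step is itself among the 86 steps counted.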